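Which bonds change in the step `CC[C:7](=[CH2:4])[CH:2]=[O:3].C1C[CH:6]=[CH:1]O1>>CC[C:7]1=[CH:2][O:3][C@@H:6]2CCO[C@@H:1]2[CH2:4]1`, and what does the step come to between its two sides? As drawn, from left to right, this step is a hetero-Diels-Alder reaction of a heterodiene with an alkene. An ethyl group sits on C7 of the heterodiene `CC[C:7](=[CH2:4])[CH:2]=[O:3]`, whose chain of reacting atoms runs from the methylene end C4 over C7 and the aldehyde carbon C2 to the aldehyde oxygen O3. The alkene `C1C[CH:6]=[CH:1]O1` is a dihydrofuran, a five-membered cyclic enol ether. Its double bond joins C1 and C6; the ring oxygen sits on C1 and a ring methylene group sits on C6. The product side holds one molecule, `CC[C:7]1=[CH:2][O:3][C@@H:6]2CCO[C@@H:1]2[CH2:4]1`, with two rings. Two bonds form: the new bond C4-C1 joins the methylene end of the heterodiene to the carbon that bears the ring oxygen, and the new bond O3-C6 joins the aldehyde oxygen to the other alkene carbon. C7-C2 rises to a double bond. C4-C7 drops to a single bond, C2-O3 drops to a single bond, and C1-C6 drops to a single bond. The new ring is six-membered, contains one oxygen atom and shares its carbon-carbon edge C1-C6 with the five-membered ring. The product is drawn with defined stereocentres at C1 and C6. The class is one in which two molecules become one; a reaction energy here is the product side's energy less the reactant side's, taken between the separate, relaxed molecules of the two sides; geometries, harmonic frequencies and energies are all computed at B3LYP-D3(BJ)/def2-SVP in the gas phase. The correction of this step is +5.0 kcal/mol: its reaction energy is -28.9 kcal/mol in electronic energy and -23.9 kcal/mol with zero-point energy. Every vibration keeps some energy even at absolute zero, its zero-point energy; one molecule made from two has more vibrations than the two had together. Across all classes, over 22,029 computed steps in which two molecules become one (none larger than 28 non-hydrogen atoms), around a median of +4.5 kcal/mol, four in five of the corrections lie from +3.4 kcal/mol to +5.6 kcal/mol; without a class to go by, the estimate is the electronic reaction energy plus 4.5 kcal/mol, give or take 1.1 kcal/mol. That margin comes from the classes counted, most of them cycloadditions, and holds less often outside them. Within the class, over 174 counted steps, the correction has its median at +5.3 kcal/mol; +4.9 kcal/mol to +6.0 kcal/mol holds four of five; this step lies inside that range. On a further step of the class the estimate of the reaction energy with zero-point energy is its electronic reaction energy plus 5.3 kcal/mol, give or take 0.7 kcal/mol, as far as that range reaches from the median; both margins are on the correction between the two kinds of energy, neither on the level's own error. For this step the count of molecules alone leads to -24.4 kcal/mol, the calculation to -23.9 kcal/mol: a gap of 0.5 kcal/mol, inside the count's margin of 1.1 kcal/mol. The class's rule yields -28.9 kcal/mol plus 5.3 kcal/mol, that is -23.6 kcal/mol, and leaves 0.3 kcal/mol to the computed -23.9 kcal/mol: inside the class's margin of 0.7 kcal/mol; of the two the class's rule lands nearer.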